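Notes on this step: `C[C@]1([C@H](CC[C@@]2(C(=C)CCC[C@H]12)C)C)Cc1cc([c:5]c(c1OS(=O)(=O)O)OC[CH:4]=[CH2:8])C=O>>[C@@]12(C(CCC[C@@H]2[C@@](Cc2cc(C=O)[c:5]3[CH2:8][CH:4]COc3c2OS(=O)(O)=O)(C)[C@H](CC1)C)=C)C`

C5 is a ring carbon drawn without hydrogen. It sits between the ring carbon bearing the formyl group and the ring carbon bearing the allyloxy oxygen, and the sulfate group stands on the next ring carbon along. C4 is the inner alkene carbon, attached to the ether methylene, while C8 is the terminal methylene carbon. C8-C5 forms. C8-C4 becomes single, and the product is drawn with its radical at C4.

Read left to right, the step is a six-membered ring closure by an aryl radical on an allyl group.

The forecaster reasoned that aryl radicals are very reactive and that attack at the unsubstituted terminal carbon is favourable. The forecaster judged the three-atom tether to be the main penalty. The alkene would have to bring C8 into the plane of the radical orbital. The formyl group should make the radical slightly more electrophilic and help the addition a little. The forecaster expected a strongly exothermic step with an early transition state, so the forming bond should be long. The ring should keep it slightly shorter than in an open intermolecular addition.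

Now the computed lengths. For the alkene bond the reactant has a C8-C4 distance of 1.32 Å at the reactant end of the path. The new bond appears with C8-C5 of length 2.37 Å in the transition structure, next to C8-C4 at 1.34 Å in the transition structure. The forecast of 2.32 Å for C8-C5 ended up 0.05 Å too short. The same two bonds then show C8-C5 measuring 1.51 Å at the path's end and C8-C4 at 1.48 Å in the path's last minimum.

Next, the energies. The source of both energies and geometries is a neural network potential named OrbMol v2. Barriers start from the minimum on the reactant side, as gas-phase electronic energy. This step has a barrier that comes to 4.1 kcal/mol. The blind forecast of 8.0 kcal/mol for the barrier turned out 3.9 kcal/mol too high. The overall balance is a reaction energy of -41.3 kcal/mol from the first minimum to the last. The path was followed from a single starting conformer. The potential mimics ωB97M-V/def2-TZVPD.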